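`CCOC(=O)[C:1]1=[C:3](C)[CH2:6][S@@:7](=O)[O:4][CH2:9]1`

A: Two bonds have to break, C6-S7 and C9-O4. The step as drawn is `CCOC(=O)[C:1]1=[C:3](C)[CH2:6][S@@:7](=O)[O:4][CH2:9]1>>CCOC(=O)[C:1]([C:3](C)=[CH2:6])=[CH2:9].O=[S:7]=[O:4]`.
B: What do those two bonds hold together?
A: A ring of six atoms as drawn: C1, C3, C6, S7, O4 and C9, with C9 joined back to C1. C1 carries the ester group, C3 carries the methyl group, and the ring double bond joins C1 to C3. S7 bears one further oxygen beside O4.
B: And what leaves the ring?
A: S7 goes off with O4 and that further oxygen as `O=[S:7]=[O:4]`, and the remaining carbons stay joined as the diene `[CH2:6]=[C:3](C)[C:1](=[CH2:9])C(=O)OCC`.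
B: Then the carbon skeleton has to change its bonds as well.
A: It does. C3-C1 drops to a single bond, C6-C3 rises to a double bond, C1-C9 rises to a double bond, and O4-S7 rises to a double bond. The step drawn here, read from left to right, is a retro-hetero-Diels-Alder loss of sulfur dioxide from a sultine to a diene.
B: Which conventions hold for the numbers from here on?
A: Unless the sentence names something else, read every energy as electronic energy at B3LYP-D3(BJ)/def2-SVP in the gas phase and every barrier as measured from the minimum at the reactant end of the path. For the bonds, by bond order is meant the Wiberg bond order in the IAO basis.
B: Where do C6-S7 and C9-O4 stand at the foot of the climb?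
A: In the calculation, 3% into the stretch of the path in which the bonds change, the electronic energy at B3LYP-D3(BJ)/def2-SVP in the gas phase stands at 3.3 kcal/mol above the minimum at the reactant end of the path; C6-S7 is 1.98 Å long (bond order 0.73), C9-O4 is 1.47 Å long (0.89).
B: How high is the barrier?
A: The step has a barrier that comes to 17.3 kcal/mol in electronic energy above the minimum at the reactant end of the path at B3LYP-D3(BJ)/def2-SVP in the gas phase. Next to it stands a barrier that comes to 20.9 kcal/mol in electronic energy above the minimum at the reactant end of the path at ωB97M-V/def2-TZVP//B3LYP-D3(BJ)/def2-SVP in the gas phase.
B: Where along the path does the transition state lie?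
A: The transition state lies at 44% of the stretch of the path in which the bonds change. The calculation has the reacting atoms in a ring of six atoms there, a shape it calls endo.
B: How far have the two breaking bonds gone at that point?
A: At the transition state the two breaking bonds stand, on average, at 57% of their change in bond order; under 40% counts as early and over 60% as late, so it is central; the per cent of the stretch measures something else, the place on the way. The path runs in one stage.
B: Where do C6-S7 and C9-O4 stand on the other side of the saddle point?
A: On that side, 75% into the stretch of the path in which the bonds change, the electronic energy at B3LYP-D3(BJ)/def2-SVP in the gas phase stands at 12.6 kcal/mol above the minimum at the reactant end of the path; C6-S7 is 2.59 Å long (bond order 0.16), C9-O4 is 2.38 Å long (0.11). From the point at 75% of that stretch the energy has 5.1 kcal/mol yet to fall to the minimum at the product end of the path. The calculation sets the step at a reaction energy of 7.5 kcal/mol in electronic energy between the minima at the two ends of the path at B3LYP-D3(BJ)/def2-SVP in the gas phase.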